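A: The forecaster saw two drawn structures, the list of bonds that change, and the name of the method. It saw no energy, no geometry, no bond order. The reactant is `CC(=C=O)NCCO`, the product `C=[NH+]/C(C)=C(/[O-])CO`.

B: Give me the labels, please.

A: With labels the step is `C[C:7](=[C:9]=[O:3])[NH:6][CH2:5][CH2:4]O>>C/[C:7](=[C:9](\[O-:3])[CH2:4]O)[NH+:6]=[CH2:5]`. C9 is the middle carbon of the ketene unit, bonded to O3 and to C7. C7 carries a methyl group and N6. From N6 the chain runs through C5 to C4, and C4 bears the hydroxyl group.

B: Then C4-C5 breaks and C4-C9 forms. The carbon with the hydroxyl group moves from one partner to the other.

A: Yes. As drawn, the product has a positive formal charge on N6, now doubly bonded to C5, and a negative one on O3, now singly bonded to C9.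

B: How did the forecaster get from there to a barrier?

A: The forecaster reasoned that a migrating carbon would have to bond toward C5 and C9 at once through a directional orbital, and it thought that this should be costly. It expected some help from the nitrogen lone pair and from the ketene carbon as the receiving end. The forecaster concluded that the barrier should nevertheless be that of a shift which separates charge.

B: And the look of the saddle point?

A: The forecaster argued that a product with separated formal charges and nothing around it to steady them should lie above the reactant, so it expected a transition state near the product side. It pictured the old bond as stretched beyond a normal single bond, and it guessed that the new bond would be somewhat the shorter of the two.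

B: Good. Geometry to begin with. What are the reference lengths?

A: The optimised structures have a C4-C5 distance of 1.53 Å at the reactant end of the path, and for the new bond a C4-C9 distance of 1.53 Å at the product end of the path.

B: Now the new bond at the saddle point.

A: There the calculation finds a C4-C9 distance of 2.11 Å at the transition state. On that length, the forecast of 2.05 Å for C4-C9 was 0.06 Å too short, which counts as a hit.

B: And the bond that is given up?

A: The same structure shows a C4-C5 distance of 2.18 Å. The forecast of 2.15 Å for C4-C5 was 0.03 Å too short, which counts as a hit.

B: Lengths alone do not tell me how much bonding is left. Which measure do you use?

A: A word on terms: by bond order is meant the Wiberg bond order in the IAO basis, by charge the IAO charge, at B3LYP-D3(BJ)/def2-SVP. The migrating carbon keeps a C4-C5 bond order of 0.39 at the transition state and has a C4-C9 bond order of 0.40.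

B: What of the bonds around them?

A: The frame has a C5-N6 bond order of 1.30, together with a C9-O3 bond order of 1.84 and a C7-C9 bond order of 1.42.

B: Does C4 change its charge on the way?

A: It carries a charge of -0.04 e on C4 at the reactant end of the path and then a charge of -0.14 e on C4 at the transition state.

B: How far has each bond come on its own scale?

A: Computed from the bond orders, C4-C9 has covered 42% of the way to its product bond order, and C4-C5 has covered 61% of the way to its product bond order. In the mean, the two forming and breaking bonds have made 51% of their change in bond order on average, and the analysis assigns a synchronicity of 0.81 at the transition state.

B: Is there any pause on the way?

A: Along the path the bonds change in one stage.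

B: Where then does the saddle point sit between the two ends?

A: As to its place on the path, the blind forecast that the transition state would be late does not hold: the saddle point is central.

B: That leaves the energies. Under which convention?

A: For all of them, the level is ωB97M-V/def2-TZVP//B3LYP-D3(BJ)/def2-SVP in the gas phase and the energies are given in electronic energy, unless something else is named; a barrier is counted from the minimum at the reactant end of the path. The product end comes with a 13.9 kcal/mol reaction energy in electronic energy between the minima at the two ends of the path at ωB97M-V/def2-TZVP//B3LYP-D3(BJ)/def2-SVP in the gas phase.

B: And the climb to the saddle point?

A: It comes out as a 57.2 kcal/mol barrier in electronic energy above the minimum at the reactant end of the path at ωB97M-V/def2-TZVP//B3LYP-D3(BJ)/def2-SVP in the gas phase. Regarding the height, the blind forecast of 52.0 kcal/mol for the barrier in electronic energy above the minimum at the reactant end of the path at ωB97M-V/def2-TZVP//B3LYP-D3(BJ)/def2-SVP in the gas phase was 5.2 kcal/mol too low.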